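Which bonds have to be made and broken in `CCOC(=O)[CH2:9][C:6](C)(C)[S@:8](C)=[O:1]>>CCOC(=O)[CH:9]=[C:6](C)C.C[S:8][OH:1]`, and what sits at the reacting atoms? H9-O1 has to be made; H9-C9 and C6-S8 have to be broken. The step drawn here, read from left to right, is a sulfoxide syn elimination. The reactant `CCOC(=O)[CH2:9][C:6](C)(C)[S@:8](C)=[O:1]` is an ethyl ester, with the ethyl group on the singly bonded oxygen of the ester group. The carbonyl carbon of that group is bonded to C9, a methylene carbon that bears H9 and one further hydrogen. C9 is bonded to C6, and C6 carries two methyl groups and S8. S8 is the sulfur of the sulfoxide: it carries a methyl group and O1, which is drawn with a double bond to it, and its configuration is drawn as defined. On the product side stand two separate molecules. `CCOC(=O)[CH:9]=[C:6](C)C` is again an ethyl ester, now unsaturated: C9-C6 rises to a double bond, C9 bears one hydrogen and the ester group, and C6 carries two methyl groups. `C[S:8][OH:1]` is methanesulfenic acid, in which S8 carries a methyl group and a single bond to O1, and O1 bears the former H9, which has passed from C9. The geometries come from B3LYP-D3(BJ)/def2-SVP and stay the same at both levels; the energies are electronic, in the gas phase; each reaction energy is taken between the separate, relaxed molecules of the two sides. This step's reaction energy is 13.6 kcal/mol at M06-2X/def2-TZVP and 15.5 kcal/mol at ωB97M-V/def2-TZVP: the reaction energy shifts by +1.9 kcal/mol. For this class (121 counted steps), the median shift is +1.9 kcal/mol, with eight of ten between +1.5 kcal/mol and +2.4 kcal/mol; this step is not among those counted; it lies inside that span. As to a further step of the class, the class's rule gives that step's reaction energy at ωB97M-V/def2-TZVP as the one at M06-2X/def2-TZVP plus 1.9 kcal/mol, with a margin of 0.5 kcal/mol (how far that span reaches from its median); what the margin covers is the shift's spread among the counted steps, not the error of either level. Worked on this step, 13.6 kcal/mol plus 1.9 kcal/mol makes 15.5 kcal/mol: the value at ωB97M-V/def2-TZVP, to the tenth; taken over unchanged, the value at M06-2X/def2-TZVP would lie 1.9 kcal/mol from the one at ωB97M-V/def2-TZVP.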